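In `FC(F)[C:7]#[N+:9][S-:1]` a difluoromethyl group sits on C7, C7 is triple-bonded to the positively charged N9, and N9 carries the negatively charged S1. In `CS[CH:8]=[CH2:5]` a methylthio group sits on C8, and C5 is the bare methylene end of the double bond. The step as drawn joins them: `FC(F)[C:7]#[N+:9][S-:1].CS[CH:8]=[CH2:5]>>CS[C@@H:8]1[C:7](C(F)F)=[N:9][S:1][CH2:5]1`. The step drawn here, read from left to right, is a 1,3-dipolar cycloaddition of a nitrile sulfide to an alkene. Two bonds form, C7-C8 and S1-C5, while C8-C5 drops to a single bond and C7-N9 drops to a double bond. The product `CS[C@H]1CSN=C1C(F)F` holds a five-membered ring.

The forecaster reasoned that the difluoromethyl group would lower the acceptor orbital of the dipole and that the methylthio group would raise the donor orbital of the alkene. The gap between these orbitals should be small. The forecaster judged that joining C7 to the substituted carbon C8 went against the polarities and would add to the barrier. It thought the weak nitrogen-sulfur linkage and the large sulfur end would ease the bond to C5. The forecaster concluded that the barrier should still be low for a cycloaddition. The forecaster expected a downhill reaction because two pi bonds would be traded for two sigma bonds and the unstable dipole would lose its cumulated character.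

Barriers are counted from the separated molecules; unless something else is named they are given in electronic energy, in the gas phase, at ωB97M-V/def2-TZVP//B3LYP-D3(BJ)/def2-SVP. For this step the calculation gives a barrier in electronic energy above the separated molecules at ωB97M-V/def2-TZVP//B3LYP-D3(BJ)/def2-SVP in the gas phase that comes to 7.3 kcal/mol. As to the height of the climb, the blind forecast of 12.0 kcal/mol for the barrier in electronic energy above the separated molecules at ωB97M-V/def2-TZVP//B3LYP-D3(BJ)/def2-SVP in the gas phase was 4.7 kcal/mol too high.

A barrier also depends on where the count begins. Counted from the complex of the two partners the barrier in electronic energy at B3LYP-D3(BJ)/def2-SVP in the gas phase is 9.8 kcal/mol higher than counted from the separated molecules. Keep basis-set superposition in mind: with a double-zeta basis, partners that sit close use each other's basis functions, so the complex and the saddle point both come out a few kcal/mol too low relative to the separated molecules. The minimum at the reactant end of the path is a starting point of its own. From that minimum the step has a barrier in electronic energy above the complex of the two partners at ωB97M-V/def2-TZVP//B3LYP-D3(BJ)/def2-SVP in the gas phase that comes to 14.5 kcal/mol.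

The same saddle point can also be recounted with other methods. With the saddle point and the minima on both sides kept as optimised at B3LYP-D3(BJ)/def2-SVP, the barrier in electronic energy above the separated molecules in the gas phase comes to 2.1 kcal/mol at B3LYP-D3(BJ)/def2-SVP, 5.9 kcal/mol at B3LYP-D3(BJ)/def2-TZVP, 6.2 kcal/mol at M06-2X/6-311+G(d,p), 5.6 kcal/mol at M06-2X/6-31G(d) and 7.3 kcal/mol at ωB97M-V/def2-TZVP. Within the first functional, going from B3LYP-D3(BJ)/def2-SVP to B3LYP-D3(BJ)/def2-TZVP//B3LYP-D3(BJ)/def2-SVP, in electronic energy in the gas phase, raises the barrier, counted from the separated molecules, by 3.8 kcal/mol. Going from B3LYP-D3(BJ)/def2-SVP to M06-2X/6-311+G(d,p)//B3LYP-D3(BJ)/def2-SVP, in electronic energy in the gas phase, raises the barrier, counted from the separated molecules, by 4.0 kcal/mol. Going from B3LYP-D3(BJ)/def2-SVP to M06-2X/6-31G(d)//B3LYP-D3(BJ)/def2-SVP, in electronic energy in the gas phase, raises the barrier, counted from the separated molecules, by 3.5 kcal/mol.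

The path ends at the product. The step shows a reaction energy in electronic energy between the minima at the two ends of the path at ωB97M-V/def2-TZVP//B3LYP-D3(BJ)/def2-SVP in the gas phase that comes to -50.7 kcal/mol. The same ends give a reaction energy in electronic energy between the minima at the two ends of the path at B3LYP-D3(BJ)/def2-SVP in the gas phase that comes to -40.7 kcal/mol. The two sides show a reaction energy in electronic energy between the separate, relaxed molecules of the two sides at ωB97M-V/def2-TZVP//B3LYP-D3(BJ)/def2-SVP in the gas phase that comes to -57.9 kcal/mol. The blind forecast of -50.0 kcal/mol for the reaction energy in electronic energy between the separate, relaxed molecules of the two sides at ωB97M-V/def2-TZVP//B3LYP-D3(BJ)/def2-SVP in the gas phase was 7.9 kcal/mol too high.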